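`C/[C:9](C1OCCO1)=[S+:1]\[O-:7].FC(F)(F)[C:8]#[CH:6]>>C[C@@:9]1(C2OCCO2)[S:1][O:7][CH:6]=[C:8]1C(F)(F)F`

`C/[C:9](c1cccc(Cl)c1)=[S+:1]\[O-:7].FC(F)(F)[C:8]#[CH:6]>>C[C@:9]1(c2cccc(Cl)c2)[S:1][O:7][CH:6]=[C:8]1C(F)(F)F`

Each of the two reactions drawn here, read from left to right, is a 1,3-dipolar cycloaddition of a sulfine (a thiocarbonyl oxide) to an alkyne.

One change separates the two structures: the group on C9. In the 1,3-dioxolan-2-yl member it is a saturated five-membered ring with two oxygens, joined to C9 through the ring carbon between those oxygens. In the 3-chlorophenyl member it is a benzene ring, joined to C9 through one ring carbon, with a chlorine meta to that attachment. Everything else is shared. In the sulfine, C9 carries a methyl group and the group that differs and has a double bond to S1, and O7 is bonded to S1. As drawn, S1 bears the positive formal charge and O7 the negative one. The partner is a terminal alkyne: C6 carries the hydrogen, C8 the trifluoromethyl group, and C8-C6 is the triple bond. In both members two bonds form in the same step, C9-C8 and O7-C6. No bond is lost outright: C9-S1 drops to a single bond and C8-C6 drops to a double bond. The group that differs therefore stands directly on an atom that gains a bond, C9. Each product is a five-membered ring of C9, S1, O7, C6 and C8 with no formal charges. Its C9 holds the methyl group, the group that differs, S1 and C8; C6 keeps its hydrogen and C8 its trifluoromethyl group.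

No structure is optimised anew in the solvent model: the geometries are the gas-phase ones; the kind of energy and the level stay the same throughout: electronic energy, at B3LYP-D3(BJ)/def2-SVP; no lower barrier is named where the two lie within 1.0 kcal/mol; either member's barrier starts from the separated molecules.

In the gas phase, the 1,3-dioxolan-2-yl member has a barrier of 8.7 kcal/mol and the 3-chlorophenyl member one of 6.8 kcal/mol: the 3-chlorophenyl member has the lower one, by 1.9 kcal/mol.

In a conductor-like polarizable continuum model of acetonitrile one finds a barrier of 12.2 kcal/mol for the 1,3-dioxolan-2-yl member and of 10.1 kcal/mol for the 3-chlorophenyl member; the 3-chlorophenyl member's is the lower by 2.1 kcal/mol.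

Going from the gas phase to the conductor-like model of acetonitrile, the barrier of the 1,3-dioxolan-2-yl member moves by +3.5 kcal/mol, that of the 3-chlorophenyl member by +3.3 kcal/mol; with its sign, as the 3-chlorophenyl member's barrier less the 1,3-dioxolan-2-yl member's, the gap reads -1.9 kcal/mol and then -2.1 kcal/mol: a move of 0.2 kcal/mol.

Taking the counted pairs of the class together, 562 pairs of 457 reactions, the median size of a barrier's move is 3.0 kcal/mol, that of a gap's move 0.4 kcal/mol; 1.0 kcal/mol or less holds for eight of ten gaps; where the gap is called in the gas phase, in 276 pairs, the order holds in the conductor-like model of acetonitrile in 221, turns in 1 and is too close to call in 54; this pair is one of those counted.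

If a further pair of this class is in question, the gap in the conductor-like model of acetonitrile is usually found within 1.0 kcal/mol of the gap in the gas phase; a single barrier is another matter: its median move, 3.0 kcal/mol, is at least twice the gap's, 0.4 kcal/mol; these numbers are on the change of medium alone, not on how true the continuum model is.

Here the gap moves by 0.2 kcal/mol and so lies within the 1.0 kcal/mol that eight of ten keep; and the order stands: the lower barrier is the 3-chlorophenyl member's in the gas phase and in the conductor-like model of acetonitrile.

How often such an estimate holds was counted on some computed cases of the class; for further cases it may hold less often.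

Oxidised sulfur needs a larger basis than def2-SVP. Outside that comparison, on the same geometries, the more reliable ωB97M-V/def2-TZVP gives gas-phase barriers of 19.8 kcal/mol for the 1,3-dioxolan-2-yl member and 17.4 kcal/mol for the 3-chlorophenyl member.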